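Bonds to make, read off `Clc1ccccc1[C:6]#[N+:4][O-:8].C/[CH:2]=[CH:1]\C=O>>C[C@H:2]1[C:6](c2ccccc2Cl)=[N:4][O:8][C@H:1]1C=O`: C6-C2 and O8-C1, both new. Nothing is drawn as breaking outright. C6-N4 is drawn triple on the left and double on the right, and C2-C1 drops to a single bond.

As drawn, from left to right, this step is a 1,3-dipolar cycloaddition of a nitrile oxide to an alkene.

Reading the left side: C6 carries a benzene ring with a chlorine on the carbon next to the point of attachment. C6 is bonded to N4 and N4 to O8, with a formal plus on N4 and a formal minus on O8. In the other molecule, C2 carries a methyl group and C1 a carbonyl group. On the right, C6, N4, O8, C1 and C2 make up a five-membered ring as drawn, with the aryl ring still on C6, the methyl group on C2 and the carbonyl group on C1.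

The saddle point has the reacting atoms in a ring of five atoms, and it is s-cis: the non-reacting carbonyl group on C1 has its oxygen on the same side of its bond to C1 as the double bond C2-C1. That saddle point and the minima on both sides were optimised at B3LYP-D3(BJ)/def2-SVP. Every other level in these notes is a single point on those geometries.

Open questions for this one saddle point: how high is the barrier at each level? How far does a change of basis set shift it, and how far a change of functional? What becomes of the reaction energy?

What follows is electronic energy at B3LYP-D3(BJ)/def2-SVP in the gas phase, with each barrier counted from the separated molecules, wherever nothing else is named. Shifts first, barriers after.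

Two of the other levels share their functional with the geometry's level and differ in basis set. From B3LYP-D3(BJ)/def2-SVP to B3LYP-D3(BJ)/6-31G(d)//B3LYP-D3(BJ)/def2-SVP the barrier, counted from the separated molecules, falls by 1.2 kcal/mol; both barriers are in electronic energy in the gas phase. With the second basis set, from B3LYP-D3(BJ)/def2-SVP to B3LYP-D3(BJ)/def2-TZVP//B3LYP-D3(BJ)/def2-SVP the barrier, counted from the separated molecules, rises by 3.1 kcal/mol; both barriers are in electronic energy in the gas phase.

The remaining three change the functional, and two of those change the basis set as well. From B3LYP-D3(BJ)/def2-SVP to M06-2X/def2-TZVP//B3LYP-D3(BJ)/def2-SVP the barrier, counted from the separated molecules, rises by 8.2 kcal/mol; both barriers are in electronic energy in the gas phase. Keeping the basis set of the geometry's level, from B3LYP-D3(BJ)/def2-SVP to PBE0-D3(BJ)/def2-SVP//B3LYP-D3(BJ)/def2-SVP the barrier, counted from the separated molecules, moves by 0.3 kcal/mol: the two values count as about the same; both barriers are in electronic energy in the gas phase. For the last of the three, from B3LYP-D3(BJ)/def2-SVP to ωB97X-D/6-311+G(d,p)//B3LYP-D3(BJ)/def2-SVP the barrier, counted from the separated molecules, rises by 5.0 kcal/mol; both barriers are in electronic energy in the gas phase.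

What do the barriers themselves come to? Level after level on the same structures (the saddle point and the minima on both sides, from B3LYP-D3(BJ)/def2-SVP), the barrier in electronic energy above the separated molecules in the gas phase reads 7.2 kcal/mol at B3LYP-D3(BJ)/def2-SVP, 6.0 kcal/mol at B3LYP-D3(BJ)/6-31G(d), 10.3 kcal/mol at B3LYP-D3(BJ)/def2-TZVP, 15.4 kcal/mol at M06-2X/def2-TZVP, 7.5 kcal/mol at PBE0-D3(BJ)/def2-SVP and 12.2 kcal/mol at ωB97X-D/6-311+G(d,p).

Now the product side, in the same order of levels. The calculation has a reaction energy that comes to -36.6 kcal/mol between the separate, relaxed molecules of the two sides, in electronic energy at B3LYP-D3(BJ)/def2-SVP in the gas phase. The two basis-set variants carry a reaction energy that comes to -39.8 kcal/mol between the separate, relaxed molecules of the two sides, in electronic energy at B3LYP-D3(BJ)/6-31G(d)//B3LYP-D3(BJ)/def2-SVP in the gas phase and a reaction energy that comes to -32.5 kcal/mol between the separate, relaxed molecules of the two sides, in electronic energy at B3LYP-D3(BJ)/def2-TZVP//B3LYP-D3(BJ)/def2-SVP in the gas phase. The three levels with another functional carry a reaction energy that comes to -41.6 kcal/mol between the separate, relaxed molecules of the two sides, in electronic energy at M06-2X/def2-TZVP//B3LYP-D3(BJ)/def2-SVP in the gas phase, a reaction energy that comes to -43.0 kcal/mol between the separate, relaxed molecules of the two sides, in electronic energy at PBE0-D3(BJ)/def2-SVP//B3LYP-D3(BJ)/def2-SVP in the gas phase and a reaction energy that comes to -42.1 kcal/mol between the separate, relaxed molecules of the two sides, in electronic energy at ωB97X-D/6-311+G(d,p)//B3LYP-D3(BJ)/def2-SVP in the gas phase.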